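How high is the barrier when this azide closes onto its ring, and which number do I quote?

Start with the drawing: `FC(F)(F)c1cccc(-c2cnc[c:9]([N:7]=[N+:2]=[N-:4])[n:3]2)c1>>FC(F)(F)c1cccc(-c2cnc[c:9]3[n:7][n:2][n:4][n:3]23)c1`. The ring that bears the azide has six members, two of them nitrogen. C9 carries the azide chain N7, N2, N4. N3 is the ring nitrogen beside C9, and its other neighbour carries the aryl ring with the trifluoromethyl group. The one bond drawn as new is N3-N4, so the chain closes back onto the ring. The product has a fused five-membered ring holding four nitrogens.

As drawn, from left to right, this step is an azide-tetrazole ring closure.

From these structures alone, what might you estimate? The forecaster reasoned that the cost of the climb lay in bending the azide chain toward N3. The second ring nitrogen should make N3 a weaker nucleophile. The remote trifluoromethyl group should withdraw further density, and both effects should raise the barrier. The forecaster thought that the new bond and the fused ring system would nearly cancel the stabilization that the azide keeps. It expected the closure to end below the reactant.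

Now for the numbers: unless the sentence names something else, read every energy as electronic energy at ωB97M-V/def2-TZVP on geometries from B3LYP-D3(BJ)/def2-SVP in the gas phase and every barrier as measured from the reactant at its lowest located minimum. The calculation finds a barrier of 20.9 kcal/mol at ωB97M-V/def2-TZVP//B3LYP-D3(BJ)/def2-SVP in the gas phase, in electronic energy, above the reactant at its lowest located minimum. The blind forecast of 25.0 kcal/mol for the barrier in electronic energy above the reactant at its lowest located minimum at ωB97M-V/def2-TZVP//B3LYP-D3(BJ)/def2-SVP in the gas phase proved 4.1 kcal/mol too high.

That is one barrier, and the same saddle point can be quoted in other kinds of energy. Zero-point energy brings a barrier of 20.4 kcal/mol at ωB97M-V/def2-TZVP//B3LYP-D3(BJ)/def2-SVP in the gas phase, in electronic energy with zero-point energy, above the reactant at its lowest located minimum. For enthalpy, the step has a barrier of 19.8 kcal/mol at ωB97M-V/def2-TZVP//B3LYP-D3(BJ)/def2-SVP in the gas phase, in enthalpy, above the reactant at its lowest located minimum.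

The free energy of activation is the difference in Gibbs free energy between the saddle point and the reactant, the quantity that enters the rate of a step. Its plain harmonic form comes out as a barrier of 21.9 kcal/mol at ωB97M-V/def2-TZVP//B3LYP-D3(BJ)/def2-SVP in the gas phase, in free energy (harmonic, 1 atm), above the reactant at its lowest located minimum. Switching the standard state yields a barrier of 21.9 kcal/mol at ωB97M-V/def2-TZVP//B3LYP-D3(BJ)/def2-SVP in the gas phase, in free energy (harmonic, 1 M), above the reactant at its lowest located minimum. Treating the low modes separately leaves a barrier of 21.3 kcal/mol at ωB97M-V/def2-TZVP//B3LYP-D3(BJ)/def2-SVP in the gas phase, in free energy (low modes after Grimme, 1 atm), above the reactant at its lowest located minimum. The matching switch of standard state gives a barrier of 21.3 kcal/mol at ωB97M-V/def2-TZVP//B3LYP-D3(BJ)/def2-SVP in the gas phase, in free energy (low modes after Grimme, 1 M), above the reactant at its lowest located minimum.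

You also have to say where the count starts. A second starting point gives a barrier of 20.9 kcal/mol at ωB97M-V/def2-TZVP//B3LYP-D3(BJ)/def2-SVP in the gas phase, in electronic energy, above the minimum at the reactant end of the path.

Finally, where does the step lead? The closure shows a -1.3 kcal/mol reaction energy at ωB97M-V/def2-TZVP//B3LYP-D3(BJ)/def2-SVP in the gas phase, in electronic energy, between the minima at the two ends of the path. The step also has a -1.3 kcal/mol reaction energy at ωB97M-V/def2-TZVP//B3LYP-D3(BJ)/def2-SVP in the gas phase, in electronic energy, between the reactant and the product, each at its lowest located minimum. The path carries a 4.8 kcal/mol reaction energy at B3LYP-D3(BJ)/def2-SVP in the gas phase, in electronic energy, between the minima at the two ends of the path. The blind forecast of -3.0 kcal/mol for the reaction energy in electronic energy between the reactant and the product, each at its lowest located minimum at ωB97M-V/def2-TZVP//B3LYP-D3(BJ)/def2-SVP in the gas phase proved 1.7 kcal/mol too low, which counts as a hit.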